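The structure is `[c:3]1([c:6](nc[nH]1)C(=O)Nc1c(O)cccc1)[C:7]([N:1]1[CH2:2]COC[CH2:5]1)=[O:4]`. At one end lies a phenol ring, its hydroxyl group on the ring carbon beside the one that bears an amide nitrogen. That nitrogen leads through a carbonyl group to C6 of an imidazole ring, where the ring nitrogen without hydrogen stands next to C6. The neighbouring ring atom C3 sits beside the ring nitrogen with hydrogen and carries the second carbonyl group, whose carbon C7 holds O4 and is bonded to N1 of a morpholine ring. The step is a turn about the bond from carbon to nitrogen of a tertiary amide. On the carbonyl side of this axis stand O4 and C3; on the nitrogen side stand the ring methylene carbons C2 and C5, and the ring oxygen lies across the morpholine ring from N1. The drawing makes C2 and C5 equivalent: the two ends differ only in how the rest is folded. The drawing leaves several matters open. How far does C7-N1 stretch during the turn? Does N1 keep its three bonds in one plane? Does the imidazole ring stay still relative to the carbonyl group? What does the passage cost, and do the two ends differ in energy? The origin of the energies and geometries is OrbMol v2, a neural network potential. The side of O4 is held by C2 before the turn and by C5 after the turn. The torsion O4-C7-N1-C5 is about 160° before the turn, 65° at the saddle and about 0° after the turn. The torsion O4-C7-N1-C2 is about 0° before the turn, -60° in the transition structure and about -160° after the turn. At the saddle point C7-N1 stands at 1.42 Å; it is 1.35 Å before the turn and 1.35 Å after the turn. The sum of the three bond angles at N1 is 358° before the turn, about 335° in the transition structure and 357° after the turn. At the transition state C2 and C5 straddle the carbonyl plane and lean toward O4. OrbMol v2 was built to copy ωB97M-V with def2-TZVPD. C7-O4 moves from 1.23 Å before the turn to 1.21 Å at the saddle point and to 1.23 Å after the turn. C7-C3 goes from 1.50 Å before the turn to 1.47 Å at the transition state and to 1.50 Å after the turn. The group joined through C3-C7 turns as well. The twist about C3-C7 (zero when flat) reads about 15° at the saddle point, against about 45° before the turn and about 45° after the turn. Numbers mean gas-phase electronic energy, measured from the starting form. The passage across the saddle point costs a 15.5 kcal/mol barrier. The path was followed from one starting conformer. The end minus the start comes to 0.1 kcal/mol, and the two count as level. Just one of the two paths over the top was computed.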